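The starting lactone is `C[C@H:5]1[O:9][C:6](=O)[CH2:2][CH:3]=[C:1]1c1ccoc1`, a six-membered ring. The ring runs C5, O9, C6, C2, C3, C1 and back to C5. C5 carries a methyl group and a hydrogen, and it is bonded to the ring oxygen O9. Its neighbour C1 carries a furan ring and stands at one end of the ring double bond to C3. C2 is a plain methylene between C3 and the carbonyl carbon C6.

What has to happen can be read off this drawing. C2-C6 breaks and C5-O9 breaks, and C6 leaves with both its oxygens as carbon dioxide. O9-C6 gains double-bond character. C1-C5 rises to a double bond, C2-C3 rises to a double bond, and C3-C1 drops to a single bond. What remains is a diene with the furan ring on C1 and the methyl group on C5.

Both paths start from the same reactant and share this list of bonds. They part only at the new C1-C5 double bond, which can come out in two arrangements. The Z-alkene path leads to `C=C/C(=C/C)c1ccoc1` and the E-alkene path leads to `C=C/C(=C\C)c1ccoc1`, each with carbon dioxide.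

The forecaster reasoned that the methyl group on C5 would settle the choice. The forecaster pictured that methyl pointing either outward or inward at the transition state. An outward methyl should end up cis to the furan ring and give the Z-alkene. An inward methyl should end up trans to the furan ring and give the E-alkene. That inward methyl would lie close to C2 and to the inward hydrogen on C2. The forecaster reasoned that this contact would be felt already at the transition state. The forecaster argued that rotation could not relieve it. The forecaster thought that the flat furan ring could twist away from a cis methyl at small cost. The forecaster expected that the Z-alkene path would have the lower barrier. It also guessed a figure for the gap between the two barriers.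

Barriers are counted from the reactant at its lowest located minimum; unless something else is named they are given in electronic energy, in the gas phase, at ωB97M-V/def2-TZVP//B3LYP-D3(BJ)/def2-SVP. The blind forecast that the Z-alkene path would have the lower barrier holds: the barrier in electronic energy above the reactant at its lowest located minimum at ωB97M-V/def2-TZVP//B3LYP-D3(BJ)/def2-SVP in the gas phase on the E-alkene path, 50.9 kcal/mol, is higher than that on the Z-alkene path, 43.6 kcal/mol. On the size of the gap, the blind forecast of 2.5 kcal/mol for the gap by which the Z-alkene path would lie below the other, both barriers taken in electronic energy above the reactant at its lowest located minimum at ωB97M-V/def2-TZVP//B3LYP-D3(BJ)/def2-SVP in the gas phase, came out 4.8 kcal/mol too small.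

In the calculation, the barrier in electronic energy above the reactant at its lowest located minimum at ωB97M-V/def2-TZVP//B3LYP-D3(BJ)/def2-SVP in the gas phase of the E-alkene path lies 7.3 kcal/mol above that of the Z-alkene path. The Z-alkene path is favoured over the E-alkene path, of the paths computed.

Now a look inside the two saddle points. Charges are IAO charges and bond orders are Wiberg bond orders in the IAO basis, at B3LYP-D3(BJ)/def2-SVP. The transition state is central in both paths. Take the two breaking bonds on each path in turn, the carbon-oxygen bond C5-O9 and the carbon-carbon bond C2-C6. C5-O9 is further along than C2-C6 at the Z-alkene transition state. Turning to the other path, at the E-alkene transition state, C2-C6 is less advanced than C5-O9.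

Next come the overall bond change and the charges on the reacting atoms. The two paths are about the same in the mean share of their change in bond order that the two breaking bonds have made, the charge on C2, the charge on C5, the charge on O9, the charge on C6 and the synchronicity, all at the transition state.

Both paths end in carbon dioxide and a diene with the same connectivity. The reaction energy in electronic energy between the separate, relaxed molecules of the two sides at ωB97M-V/def2-TZVP//B3LYP-D3(BJ)/def2-SVP in the gas phase on the Z-alkene path, 5.3 kcal/mol, and that on the E-alkene path, 5.9 kcal/mol, are about the same.

One more pair of barriers remains, from the method that supplied the geometries. The barrier in electronic energy above the reactant at its lowest located minimum at B3LYP-D3(BJ)/def2-SVP in the gas phase on the E-alkene path, 44.9 kcal/mol, is higher than that on the Z-alkene path, 38.4 kcal/mol.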